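`C[BH-:4](C)[O+:6]=[CH:2]C1CCC1`

Two methyl groups and the hydrogen H4 stand on boron B4, and a cyclobutyl group and one unnamed hydrogen stand on carbon C2. The reaction as drawn is `C[BH-:4](C)[O+:6]=[CH:2]C1CCC1>>C[B:4](C)[O:6][CH2:2]C1CCC1`. The step drawn here, read from left to right, is a hydride shift from boron to carbon in the Lewis adduct of a borane and a carbonyl compound. In the reactant `C[BH-:4](C)[O+:6]=[CH:2]C1CCC1`, B4 has four neighbours, namely the two methyl carbons, H4 and O6, and it bears a formal negative charge. O6 stands between B4 and C2, bears a formal positive charge, and is joined to C2 by a double bond. The two formal charges cancel, so the reactant as drawn is neutral overall. C2 is the carbonyl carbon, with three neighbours: O6, its unnamed hydrogen and one carbon of the cyclobutyl group. The cyclobutyl ring has four carbon atoms and stands intact on both sides of the arrow. The methyl groups on boron also keep their bonds. H4 is the atom that changes its partner, passing from one end of the chain of B4, O6 and C2 to the other. One bond breaks and one forms: the B4-H4 bond breaks, and the new H4-C2 bond forms in the same step. C2-O6 drops to a single bond. B4-O6 is drawn as a single bond on both sides. In the product `C[B:4](C)[O:6][CH2:2]C1CCC1`, no atom bears a formal charge; C2 is now a methylene carbon that carries the former H4, and B4 has three neighbours, the two methyl carbons and O6. Geometries from B3LYP-D3(BJ)/def2-SVP; on them electronic energies in the gas phase, barriers from the reactant at its lowest located minimum. This step's barrier reads 11.3 kcal/mol at M06-2X/def2-TZVP and 11.1 kcal/mol at ωB97M-V/def2-TZVP, a move by -0.2 kcal/mol. For that change the class's median is 0.0 kcal/mol over 151 steps computed alike; eight of ten lie between -0.3 kcal/mol and +0.3 kcal/mol; this step lies inside that span. The class's median move, 0.0 kcal/mol, is small: what counts on a next step of this class computed alike is the allowance: the barrier at M06-2X/def2-TZVP with the median added came within 0.3 kcal/mol of the barrier at ωB97M-V/def2-TZVP in eight of ten or more of these steps. For this step too the sum came within the allowance: 11.3 kcal/mol, 0.2 kcal/mol from its barrier at ωB97M-V/def2-TZVP; with nothing added the two barriers lie 0.2 kcal/mol apart; this step is one of the 151 steps counted.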